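The chloro member: `Cl[C:2]([CH:9]=[C:10]=[O:7])=[O:6].Fc1cc(F)cc([CH:8]=[O:5])c1>>Fc1cc(F)cc([C@@H:8]2[O:6][C:2](Cl)=[CH:9][C:10](=[O:7])[O:5]2)c1`

The methyl member: `C[C:2](=[O:6])[CH:9]=[C:10]=[O:7].Fc1cc(F)cc([CH:8]=[O:5])c1>>C[C:2]1=[CH:9][C:10](=[O:7])[O:5][C@@H:8](c2cc(F)cc(F)c2)[O:6]1`

Each of the two reactions drawn here, read from left to right, is a [4+2] cycloaddition of an alpha-oxoketene with a carbonyl compound to a 1,3-dioxin-4-one.

The single change between the two structures is the group on C2: a chlorine atom in the chloro member, a methyl group in the methyl member. In both members the alpha-oxoketene is a chain of three carbon atoms: C10 is the ketene carbon, doubly bonded to O7 and to C9; C9 carries one hydrogen and is bonded to C2; and C2 holds the carbonyl oxygen O6. C2 is an acid chloride carbon in the chloro member and a ketone carbon in the methyl member. The partner in both members is one aldehyde, a benzaldehyde with fluorine atoms at both meta positions, whose carbonyl group consists of C8 and O5. Two bonds form, O6-C8 and C10-O5. C8-O5 drops to a single bond, O6-C2 drops to a single bond, C9-C10 drops to a single bond, and C2-C9 rises to a double bond. The changed group sits directly on C2, an atom whose two bonds within the chain change order and which is bonded to O6, one end of the new O6-C8 bond. Each product is a six-membered ring with two oxygen atoms. In it, C8 carries a hydrogen and the difluorophenyl ring, C10 keeps its carbonyl oxygen O7, and the ring double bond joins C2 to C9, with chlorine or methyl on C2.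

At 1.0 kcal/mol or less a gap counts as too close to call; each structure is the one optimised at B3LYP-D3(BJ)/def2-SVP, whatever the level of its energy; the zero of both barriers is the separated molecules; every barrier below is an electronic energy in the gas phase. At M06-2X/def2-TZVP the calculation gives 6.4 kcal/mol for the chloro member and 5.5 kcal/mol for the methyl member; at 0.9 kcal/mol apart the two are too close to call. The barriers at ωB97M-V/def2-TZVP are 5.2 kcal/mol for the chloro member and 3.8 kcal/mol for the methyl member; the methyl member's is the lower by 1.4 kcal/mol. Going from M06-2X/def2-TZVP to ωB97M-V/def2-TZVP, the barrier of the chloro member moves by -1.2 kcal/mol, that of the methyl member by -1.7 kcal/mol; the gap between the two, counted as the methyl member's barrier less the chloro member's, changes from -0.9 kcal/mol to -1.4 kcal/mol, by 0.5 kcal/mol. Across 628 counted pairs of 377 reactions in this class, a gap moves by 0.3 kcal/mol in the median where a barrier moves by 1.3 kcal/mol (sizes alone), and by 0.6 kcal/mol or less in eight pairs of ten; 302 of the pairs have a gap that is called at M06-2X/def2-TZVP: at ωB97M-V/def2-TZVP the order is kept in 245 of these, turned round in none and too close to call in 57; this pair is among those counted. Should a further pair of this class come up, the gap at ωB97M-V/def2-TZVP is estimated as the gap at M06-2X/def2-TZVP, plus or minus 0.6 kcal/mol in eight cases of ten; against a gap's 0.3 kcal/mol, a barrier's own median move is 1.3 kcal/mol: twice as much or more; how true either level is lies outside these numbers. The gap of this pair moves by 0.5 kcal/mol, which lies within the 0.6 kcal/mol that covers eight cases of ten; the order of the two is too close to call at M06-2X/def2-TZVP and called at ωB97M-V/def2-TZVP, with the methyl member the lower.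

How often such an estimate holds was counted on some computed cases of the class; for further cases it may hold less often.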